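Which bonds change in this step? Here is the ruthenium hydride with the keto ester beside it: `COc1cccc(C(=O)O[C@H]2CC[C:5](=[O:1])c3ccccc32)c1.[RuH:3]1<-2<-3<-4<-5<-6(<-[c]7(C)[cH]6[cH]2[c]3([cH]5[cH]47)C(C)C)<-[NH2:4]CC[N]1S(C)(=O)=O>>COc1cccc(C(=O)O[C@H]2CC[C@@H:5]([OH:1])c3ccccc32)c1.[Ru:3]<-1<-2<-3<-4<-56(<-[cH]7[cH]5[c]1([cH]2[cH]4[c]37C)C(C)C)[NH:4]CC[N]6S(=O)(=O)C`. As the drawing has it, C5-H3 and O1-H4 form, and Ru3-H3 and N4-H4 break. The neural network potential OrbMol v2 produced both geometries and energies.

What sits on the metal? The ligands of Ru3 at the start include cymene and a mesylated ethylenediamine. Ru3 also holds H3, and H4 sits on N4, the amine end of the diamine. That chain ends at the sulfonyl-bearing nitrogen and forms a five-membered chelate ring with Ru3. The keto ester offers C5, a ketone carbon double-bonded to O1, in a six-membered ring fused to a benzene ring. Another carbon of that ring carries the methoxybenzoate ester. In the drawn end, C5 holds the former H3 and the hydroxyl O1-H4, and N4 keeps its other hydrogen. The step is the reduction of a carbonyl group by a ruthenium hydride and the amine bound beside it.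

Do the partners part company? The two molecules lie together as a single complex at the start and at the end. Do both hydrogens cross in one stroke? A stop on the way, at an ion pair in which only the hydride has moved, is not ruled out by this method, and it would mean a second saddle point.

What can we say of the shape in the starting form and in the final form? No bond lengths are given for the start and the end, as too few were checked. How far along are the hydrogens at the top of the barrier? The hydride still bridges metal and carbon at the transition state, nearer to carbon, while the proton is on the move. At the top of the barrier C5-H3 comes to 1.23 Å, and Ru3-H3 is 1.97 Å at the top of the barrier. N4-H4 stands at 1.15 Å at the top of the barrier, and O1-H4 is 1.36 Å at the top of the barrier. What of the atoms around them? O1-C5 comes to 1.32 Å at the top of the barrier, and Ru3-N4 stands at 2.09 Å at the top of the barrier. The angle Ru3-H3-C5 is 153° at the top of the barrier, and at the top of the barrier the angle N4-H4-O1 comes to 167°.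

What does the step cost? OrbMol v2 approximates ωB97M-V/def2-TZVPD; a small network trained at that level on similar steps corrected the electronic energies. Zero-point energy is left out of the electronic energies, while a hydrogen moves in this step. The scale is gas-phase electronic energy, from the first minimum. The path climbs to a saddle point 22.5 kcal/mol above the start. The start is one located arrangement of the partners, in one conformer, which need not be the lowest. Where does it end? The second minimum sits 12.5 kcal/mol above the first, and that gives a barrier that comes to 10.0 kcal/mol for the way back. Only this step of the cycle was calculated.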